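Hydrogen member: `C[C:6](=[O:8])[CH:3]=[C:4]=[O:5].[CH2:2]=[O:7]>>C[C:6]1=[CH:3][C:4](=[O:5])[O:7][CH2:2][O:8]1`

Cyclopropyl member: `C[C:6](=[O:8])[CH:3]=[C:4]=[O:5].C1CC1[CH:2]=[O:7]>>C[C:6]1=[CH:3][C:4](=[O:5])[O:7][C@H:2](C2CC2)[O:8]1`

Taken from left to right as drawn, each of the two reactions is a [4+2] cycloaddition of an alpha-oxoketene with a carbonyl compound to a 1,3-dioxin-4-one.

One group is swapped, and that is the whole change between the two drawings: the hydrogen on C2 in the hydrogen member is a cyclopropyl ring in the cyclopropyl member. Left-hand side, both members: two molecules. One is the alpha-oxoketene, identical in both, with an acetyl group on C3 (O8 sits on its carbonyl carbon C6) and the ketene unit running C3, C4, O5. The other is the carbonyl compound, C2 double-bonded to O7. Right-hand side: one molecule, built on a six-membered ring with two oxygens in it. Going round, the ring reads C6, C3, C4, O7, C2, O8. Two new bonds: O8-C2 forms and C4-O7 forms. Nothing is gone outright, but C2-O7 drops to a single bond, O8-C6 drops to a single bond and C3-C4 drops to a single bond, while C6-C3 rises to a double bond. The swapped group stands directly on C2, one of the atoms whose bonds change. On the left, that is the carbonyl carbon bonded to O7; on the right, it is the ring carbon between O7 and O8.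

A difference of 1.0 kcal/mol or less is too close to call; above that, the lower reaction energy is the more negative or less positive one; the structures of reactants and products were optimised once, at B3LYP-D3(BJ)/def2-SVP, and both levels use them; both reaction energies are defined alike: the difference between the separate, relaxed molecules of the two sides, with the left-hand side subtracted; gas phase and electronic energy are common to the four reaction energies.

Taken at M06-2X/def2-TZVP, the reaction energy is -38.2 kcal/mol in the hydrogen member's case and -31.5 kcal/mol in the cyclopropyl member's; the difference comes to 6.7 kcal/mol, and the lower value belongs to the hydrogen member.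

For the reaction energy at ωB97M-V/def2-TZVP the calculation returns -35.5 kcal/mol for the hydrogen member and -30.0 kcal/mol for the cyclopropyl member: a difference of 5.5 kcal/mol, and the hydrogen member lies lower.

The difference, the cyclopropyl member's reaction energy less the hydrogen member's, is itself a reaction energy: that of a formal exchange, the cyclopropyl member's reaction run forwards and the hydrogen member's run backwards.

The step from M06-2X/def2-TZVP to ωB97M-V/def2-TZVP changes the reaction energy of the hydrogen member by +2.7 kcal/mol and that of the cyclopropyl member by +1.5 kcal/mol; with its sign, the difference is +6.7 kcal/mol before and +5.5 kcal/mol after the change, 1.2 kcal/mol apart.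

For 828 counted pairs from 470 reactions of the class, 0.3 kcal/mol is the median size of a difference's change, 1.9 kcal/mol that of a reaction energy's shift; in eight pairs out of ten the change is 0.5 kcal/mol or less; 571 pairs can be ranked at M06-2X/def2-TZVP, and at ωB97M-V/def2-TZVP the ranking is unchanged in 531, reversed in none and lost, as too close, in 40; this pair was itself counted for the class.

If a pair is a new one of this class, carry the difference at M06-2X/def2-TZVP over unchanged; eight times out of ten the difference at ωB97M-V/def2-TZVP lies within 0.5 kcal/mol of that; in 531 of the 571 ranked pairs the lower member stays the same; one reaction energy alone shifts by 1.9 kcal/mol in the median, at least double the 0.3 kcal/mol of a difference; the accuracy of either level is not what these counts test.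

The rule, applied to this pair, misses by 1.2 kcal/mol, outside the 0.5 kcal/mol allowed; the hydrogen member stays the lower member, at M06-2X/def2-TZVP and at ωB97M-V/def2-TZVP.

How often such an estimate holds was counted on some computed cases of the class; for further cases it may hold less often.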